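A forecaster working blind sees the drawn structures and the bonds that change, and sees none of the energies, lengths or bond orders of the calculation. The step as drawn is `FC(F)[C:8](/[CH:1]=[CH:7]/COC[CH:2]=[CH2:6])=[CH2:5]>>FC(F)[C:8]1=[CH:1][C@H:7]2COC[C@@H:2]2[CH2:6][CH2:5]1`. As drawn, from left to right, this step is an intramolecular Diels-Alder reaction. In the reactant, C5, C8, C1 and C7 make up a conjugated diene with its double bonds at C8-C5 and C7-C1, and a difluoromethyl group stands on the internal carbon C8. C2 and C6 make up a terminal alkene. A chain of three atoms, methylene, oxygen and methylene, ties C2 to C7. Read from the labels, C5 and C7 are the diene termini and C6 and C2 the alkene carbons, so C5 meets C6 at one end and C7 meets C2 at the other. Two bonds form, C7-C2 and C5-C6. C8-C5, C7-C1 and C2-C6 each drop to a single bond, and C1-C8 rises to a double bond. The product carries a six-membered carbon ring fused to a five-membered ring that holds the oxygen.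

The forecaster judged the terminal alkene to be unactivated and expected little electronic push from that side. The forecaster reasoned that the difluoromethyl group on C8 would withdraw inductively without polarizing the diene by conjugation. That group should make the diene a marginally poorer donor. With neither partner strongly polarized, the barrier should be an ordinary one for an unactivated tethered closure. Bending the short tether into the new five-membered ring should raise it a little further. For the lengths, the forecaster reasoned that the tether would hold C7-C2 in place. That bond should be the more developed at the transition state and the shorter of the two. C5-C6 at the untethered end should lag, with the longer distance. Both forming bonds would still be long at that point, and the diene would be only partly flattened into the new double bond. The forecaster concluded that the transition state would be central, roughly midway along the path.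

The setting, unless another is named: electronic energy with zero-point energy, ωB97M-V/def2-TZVP//B3LYP-D3(BJ)/def2-SVP, the gas phase, with a barrier measured from the reactant at its lowest located minimum. For the climb to the saddle point, the calculation arrives at a barrier that comes to 26.1 kcal/mol in electronic energy with zero-point energy above the reactant at its lowest located minimum at ωB97M-V/def2-TZVP//B3LYP-D3(BJ)/def2-SVP in the gas phase. The blind forecast of 23.0 kcal/mol for the barrier in electronic energy with zero-point energy above the reactant at its lowest located minimum at ωB97M-V/def2-TZVP//B3LYP-D3(BJ)/def2-SVP in the gas phase lies 3.1 kcal/mol under the calculated value. Beyond the saddle point the step ends with a reaction energy that comes to -35.2 kcal/mol in electronic energy with zero-point energy between the reactant and the product, each at its lowest located minimum at ωB97M-V/def2-TZVP//B3LYP-D3(BJ)/def2-SVP in the gas phase.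

Now the geometry of the saddle point. The transition state is trans: the two atoms on the carbons of the reacting bond that lie in neither ring stand on opposite sides of that bond, and the ring fusion is trans. The bond spanned by the ether chain is C7-C2, and the optimised structure has a C7-C2 distance of 2.22 Å at the transition state. The forecast of 2.15 Å for C7-C2 is 0.07 Å shorter than the calculated value and counts as a hit. Its counterpart at the open end of the tether is C5-C6, where the saddle point shows a C5-C6 distance of 2.30 Å. The forecast of 2.35 Å for C5-C6 is 0.05 Å longer than the calculated value and counts as a hit. C7-C2 at the transition state, 2.22 Å, is shorter than C5-C6, 2.30 Å. For comparison, the path ends with a C7-C2 distance of 1.53 Å at the product end of the path and a C5-C6 distance of 1.54 Å.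

Distances are one measure of the change, and bond orders are the other. By bond order is meant the Wiberg bond order in the IAO basis, by charge the IAO charge, at B3LYP-D3(BJ)/def2-SVP. The bond order of C7-C2 at the transition state, 0.32, and that of C5-C6, 0.35, are about the same. The diene carbons show C1-C8 with a bond order of 1.32 at the transition state, C7-C1 with a bond order of 1.51 and C8-C5 with a bond order of 1.51. The alkene shows C2-C6 with a bond order of 1.55. The path runs in one stage. Along the path C5-C6 and C7-C2 change together, with a synchronicity of 0.97 at the transition state. C7-C2 has covered 32% of the way to its product bond order at the transition state, and C5-C6 has covered 35% of the way to its product bond order. C5-C6 and C7-C2 are about equally far along at the transition state. The two forming bonds have made 34% of their change in bond order on average at the transition state. On the place of the saddle point along the path, the blind forecast that the transition state would be central does not hold: this is an early transition state.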